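Student: What happens, bond by bond, when these two molecules react, `C/[N+:2]([CH2-:3])=[CH:1]/C.C[C:9]#[C:7]c1ccoc1>>C[N:2]1[CH2:3][C:7](c2ccoc2)=[C:9](C)[C@@H:1]1C`?

Tutor: Two bonds have to be made, C1-C9 and C3-C7, and no bond has to be broken outright. Let us read the labels off the drawing. On the left stands `C/[N+:2]([CH2-:3])=[CH:1]/C`. Its three-atom chain runs C1, N2, C3. C1 carries a methyl group and a hydrogen and is drawn double to N2. N2 carries the formal plus charge and a methyl group of its own. C3 is a methylene end with the formal minus charge. The other partner is `C[C:9]#[C:7]c1ccoc1`. Its C9 carries a methyl group, its C7 carries a furan ring, and the two are joined by a triple bond.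

Now the other side of the arrow. In `C[N:2]1[CH2:3][C:7](c2ccoc2)=[C:9](C)[C@@H:1]1C`, C1 is joined to C9 and C3 is joined to C7, so a ring closes. That ring has five atoms: N2, C3, C7, C9 and C1. C1-N2 drops to a single bond. C9-C7 is drawn triple on the left and double on the right. C1 keeps its methyl group and its hydrogen, and N2 keeps its methyl group. The molecule on the right carries no formal charge.

As drawn, from left to right, this step is a 1,3-dipolar cycloaddition of an azomethine ylide to an alkyne.

Two conventions come in before any number. Unless something else is named, an energy here is an electronic energy at B3LYP-D3(BJ)/def2-SVP in the gas phase and a barrier is counted from the complex of the two partners. Charges are IAO charges and bond orders are Wiberg bond orders in the IAO basis.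

Look at the atom pairs C1 and C9, C3 and C7. At 2% of the stretch of the path in which the bonds change, the electronic energy at B3LYP-D3(BJ)/def2-SVP in the gas phase is 3.9 kcal/mol above the complex of the two partners, with C1-C9 at 2.76 Å (bond order 0.07), C3-C7 at 2.86 Å (0.06).

Where does the transition state lie? 29% of the stretch of the path in which the bonds change lies before the transition state.

How far apart do C1 and C9 stand at that point, and C3 and C7? At 29% of the stretch of the path in which the bonds change, the electronic energy at B3LYP-D3(BJ)/def2-SVP in the gas phase is 7.0 kcal/mol above the complex of the two partners, with C1-C9 at 2.40 Å (bond order 0.24), C3-C7 at 2.54 Å (0.20).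

How high is the barrier? The calculation gives a barrier that comes to 7.0 kcal/mol above the complex of the two partners, in electronic energy at B3LYP-D3(BJ)/def2-SVP in the gas phase, and beside it stands a barrier that comes to 8.3 kcal/mol above the complex of the two partners, in electronic energy at ωB97M-V/def2-TZVP//B3LYP-D3(BJ)/def2-SVP in the gas phase.

How far have the two forming bonds come at the transition state? Early or late is judged here by the bond orders: on average the two forming bonds have come 21% of their way at the transition state (early under 40%, late over 60%), which makes it early; the place on the way, in per cent of the stretch, is a second measure. Along the path the bonds change in one stage.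

Turn now to C1-C9 and C3-C7 once more. At 75% of the stretch of the path in which the bonds change, the electronic energy at B3LYP-D3(BJ)/def2-SVP in the gas phase is 27.9 kcal/mol below the complex of the two partners, with C1-C9 at 1.77 Å (bond order 0.84), C3-C7 at 1.94 Å (0.76). At 75% of that stretch the path is not yet at its end: the energy there lies 47.8 kcal/mol above the minimum at the product end of the path. The calculation gives the step a -75.7 kcal/mol reaction energy between the minima at the two ends of the path, in electronic energy at B3LYP-D3(BJ)/def2-SVP in the gas phase.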